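`CC(C)/[CH:2]=[CH:4]/[CH2:1][O:3][C:9]#[N:6]`

The bonds to deal with are these: N6-C2 forms, O3-C1 breaks, C9-O3 rises to a double bond, C1-C4 rises to a double bond, C4-C2 drops to a single bond, and the triple bond N6-C9 becomes a double bond.

The reactant is `CC(C)/[CH:2]=[CH:4]/[CH2:1][O:3][C:9]#[N:6]`. Read from the left, it begins with an isopropyl group, which is attached to C2. C2 also carries one hydrogen and is double-bonded to C4. The double bond is drawn trans, with the isopropyl group on one side and C1 on the other. C4 carries one hydrogen and is attached to C1, a methylene carbon. C1 holds the oxygen O3, and O3 holds the cyano group, in which C9 is triple-bonded to N6. The reactant has no ring. It is an open chain of reacting atoms, with a double bond at one end and a triple bond at the other. The isopropyl group sits on the carbon at the double-bond end of that chain, and the nitrogen N6 is the atom at the other end.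

At the transition state the reacting atoms form a ring of six atoms, running C2, C4, C1, O3, C9, N6 and back to C2.

The product is `CC(C)[C@@H:2]([CH:4]=[CH2:1])[N:6]=[C:9]=[O:3]`. It has the same atoms as the reactant, joined differently. The isopropyl group is on C2 in both structures. In the product, C2 bears four different groups: the isopropyl group, a hydrogen, the nitrogen N6 and the carbon C4, and it is drawn as one of its two mirror forms. C4 and C1 now make up a vinyl group, with C1 as its methylene end. N6, C9 and O3 stand in a row as the isocyanate group, attached to C2 through nitrogen, with the oxygen O3 as its outer atom.

As drawn, this reaction is a [3,3]-sigmatropic rearrangement of an allylic cyanate or thiocyanate to an isocyanate or isothiocyanate; a card of that class is counted over 46 such reactions that we have computed ourselves, each with a path that joins its two ends; all of them vary in the (E) group on the end carbon of the allyl part of the cyanate. Energies are electronic energies at ωB97M-V/def2-TZVP//B3LYP-D3(BJ)/def2-SVP in the gas phase; a barrier counts from the minimum at the reactant end of the path. The card's median barrier is 18.0 kcal/mol, and eight of ten of its barriers lie between 13.1 kcal/mol and 19.0 kcal/mol. With each member left out in turn, the median of the others misses its barrier by 1.6 kcal/mol on the mean and comes within two kcal/mol for 76% of them. Left out in its turn, this reaction is given 18.0 kcal/mol. The calculation gives a barrier of 17.6 kcal/mol. Among the card's barriers this one lies inside the span that holds eight of ten. The estimate missed by 0.4 kcal/mol, too high; that is smaller than the card's mean error of 1.6 kcal/mol. At the saddle point, for N6-C2 the card's middle eight tenths run from 2.42 Å to 2.59 Å, the card's estimate is 2.49 Å, the calculated length 2.49 Å; for O3-C1 the card's middle eight tenths run from 2.03 Å to 2.10 Å, the card's estimate is 2.06 Å, the calculated length 2.05 Å. Judged by how far the bond changes have come, the transition state is early.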